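`COC(=O)C[S@:1](=O)[O:3][CH2:6][C:2]#[C:8]C`

Start with the ring: at the transition state five atoms take part, S1, O3, C6, C2 and C8, joined in that order and closed by the contact between C8 and S1. The reaction as drawn is `COC(=O)C[S@:1](=O)[O:3][CH2:6][C:2]#[C:8]C>>COC(=O)C[S:1](=O)([C:8](C)=[C:2]=[CH2:6])=[O:3]`.

The step drawn here, read from left to right, is a [2,3] rearrangement of a propargyl sulfinate to an allenyl sulfone.

Going through the left side: S1 carries a doubly bonded oxygen, a methylene leading to the methyl ester group, and O3. O3 links S1 to C6, a methylene on the alkyne. C2 and C8 are the alkyne carbons, and C8 bears a methyl group. On the right, C8 is bonded to S1 and C6 is the terminal methylene of the allene.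

Bonds to track: C8-S1 forms and C6-O3 breaks. In the drawing, O3-S1 rises to a double bond, C2-C6 gains double-bond character, and C8-C2 goes from triple to double.

Open questions. How long are C8-S1 and C6-O3 at the saddle point? Which has come further? Is there an intermediate on the way?

C6-O3 begins with a C6-O3 distance of 1.43 Å at the reactant end of the path. The optimised saddle point has 2.39 Å for C8-S1 and 1.98 Å for C6-O3 at the transition state. By bond order is meant the Wiberg bond order in the IAO basis, by charge the IAO charge, at B3LYP-D3(BJ)/def2-SVP. The bond orders there are C8-S1 with a bond order of 0.25 at the transition state and C6-O3 with a bond order of 0.41. Progress: C8-S1 has made 34% of its change in bond order, and C6-O3 has made 56% of its change in bond order. As for the sequence, along the path C8-S1 lags behind C6-O3.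

What moves in the saddle-point motion? The structure has a single imaginary frequency of 349i cm-1, and of the stretching of the two forming and breaking bonds in the imaginary mode, C6-O3 makes up 80%.

What happens on O3 as C6-O3 stretches? The path takes it from a charge of -0.56 e on O3 at the reactant end of the path to a charge of -0.74 e on O3 at the transition state.

Where does the saddle point lie between the two ends? On average the two forming and breaking bonds stand at 45% of their change in bond order, and this is a central transition state. On the intermediate question, the path runs in one stage.

Now the energies. What follows is free energy (low modes after Grimme, 1 M) at ωB97M-V/def2-TZVP on geometries from B3LYP-D3(BJ)/def2-SVP in the gas phase, with each barrier counted from the minimum at the reactant end of the path, wherever nothing else is named. How high is the climb? The calculation gives a barrier that comes to 30.9 kcal/mol in free energy (low modes after Grimme, 1 M) above the minimum at the reactant end of the path at ωB97M-V/def2-TZVP//B3LYP-D3(BJ)/def2-SVP in the gas phase. Where does the step end? It closes with a -12.3 kcal/mol reaction energy in free energy (low modes after Grimme, 1 M) between the minima at the two ends of the path at ωB97M-V/def2-TZVP//B3LYP-D3(BJ)/def2-SVP in the gas phase.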